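The forecaster had before it only the drawn structures, the list of bonds that change and the setting of the calculation; no computed length, bond order or energy was available to it. The reactant is `[H]/N=[CH:1]\[C:6](O)=[CH:9]/[N:3](C)O`. In it the imine carbon C1 is bonded to C6, which bears a hydroxyl group, and C6 is doubly bonded to C9, which in turn is bonded to N3, a nitrogen that carries a methyl group and a hydroxyl group. The products are `[H]/N=[CH:1]\[N:3](C)O` and `O[C:6]#[CH:9]`. Set side by side, the drawings show that N3-C1 forms, that C6-C1 breaks and that N3-C9 breaks. The reacting atoms C1, C6, C9 and N3 form a ring of four atoms at the transition state.

The forecaster reasoned that two sigma bonds are given up in exchange for one sigma bond and one pi bond, and that the two-carbon fragment would be costly to release. It thought that a ring of four reacting centres would be poorly suited to such an exchange of bonds, and that the lone pair of N3 could help somewhat by attacking C1. From this the forecaster concluded that the barrier should lie well above the energy difference between the two sides. On the geometry, the forecaster argued that C1 would have to let go of C6 as it accepts N3, so that C6-C1 should be substantially stretched. It expected the hydroxyl group on C6 to support that cleavage by stabilising developing charge there. N3-C9 was expected to be stretched less, since the forecaster pictured N3 as staying attached to C9 while reaching across to C1. With stretched breaking bonds and a costly product side, the forecaster judged that the transition state should be late.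

The RGD1 data set reports no path followed from this saddle point at a DFT level; it assigned the saddle point to this reaction with a trained classifier. The saddle point and the energies are the set's: electronic energies at B3LYP-D3/TZVP in the gas phase, each side as the set optimised it, each molecule on its own. Ours, at B3LYP-D3(BJ)/def2-SVP on the set's geometries, are the bond orders (Wiberg, IAO basis) and the IAO charges.

The geometry of the four-membered ring comes before the energies. For the carbon-carbon bond that is given up, the optimised saddle point has a C6-C1 distance of 1.69 Å at the transition state. On this length, the forecast of 2.10 Å for C6-C1 was 0.41 Å too long. The other breaking bond shows an N3-C9 distance of 2.09 Å. The forecast of 1.75 Å for N3-C9 was 0.34 Å too short. The new bond completes the picture with an N3-C1 distance of 1.55 Å.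

The bond orders describe the same structure in another measure. For the two breaking bonds, the bond order of N3-C9 at the transition state, 0.37, is smaller than that of C6-C1, 0.64. The bond between the two carbons of the departing fragment appears as C6-C9 with a bond order of 1.97 at the transition state. Expressed as shares of each bond's change between reactant and products, N3-C1 stands at 72% of its change in bond order, and N3-C9 stands at 67% of its change in bond order. For the carbon-carbon cleavage, C6-C1 stands at 37% of its change in bond order. Two pairwise statements are available: at the transition state, N3-C1 is further along than C6-C1, and N3-C9 is further along than C6-C1 at the transition state. Over the whole set, the three forming and breaking bonds have made 59% of their change in bond order on average at the transition state. As to where the saddle point stands between the two sides, the blind forecast that the transition state would be late does not hold: the saddle point is central.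

The energies remain. Between reactant and products the calculation finds a reaction energy that comes to 41.5 kcal/mol. Seen from the other side, the back reaction meets a 43.7 kcal/mol reverse barrier above the separate products. In the forward direction the saddle point amounts to an 85.2 kcal/mol barrier above the reactant. Regarding that height, the blind forecast of 85.0 kcal/mol for the barrier was 0.2 kcal/mol too low, which counts as a hit.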